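The drawn structures set the question: `s1c(c(-c2ccc(OC)c(c2)OC)nc1C)C(NC(C)(C)[C:4]#[CH:1])=O.Fc1ccc(cc1)C[N:7]=[N+:9]=[N-:8]>>[n:7]1([cH:1][c:4]([n:8][n:9]1)C(C)(C)NC(=O)c1c(nc(s1)C)-c1cc(OC)c(cc1)OC)Cc1ccc(F)cc1`. The substrate carries a terminal alkyne, with hydrogen on C1 and with C4 joined to a carbon that bears two methyl groups and the amide nitrogen. That amide is attached to a thiazole ring, which also bears a methyl group and a dimethoxyphenyl group. In the fluorobenzyl azide, N7 is bonded to the benzylic carbon, N9 is the middle nitrogen of the azide and N8 is its outer nitrogen. In the product, C1-N7 and C4-N8 are new bonds, and C1, C4, N8, N9 and N7 make up the triazole ring.

This is a cycloaddition of an azide to a terminal alkyne that gives the 1,4-triazole.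

The forecaster saw the drawings, the bonds that change, the method and what was asked, and no number. The forecaster reasoned that the alkyne was unactivated because the amide sat one saturated carbon away. The barrier should therefore resemble that of a simple alkyl azide with a simple alkyne. The forecaster argued that the azide must bend and lose its delocalisation. The forecaster judged that the methyl-bearing carbon next to C4 would add only a small penalty against the slim N8. The forecaster pictured the two partners held together by contact between the aryl rings and with the amide hydrogen. It expected part of that attraction to be lost at the compact transition state, and that loss should push the barrier upward. The forecaster reasoned that the open terminal carbon C1 would let N7 approach readily despite the benzyl group on that nitrogen. It expected the substituent at C4 to hold N8 slightly further away. C1-N7 should therefore be marginally shorter than C4-N8, with a small difference between the two.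

OrbMol v2 (a neural network potential) produced both energies and geometries. The potential was fitted to ωB97M-V with def2-TZVPD. A small network taught on like steps at the potential's target DFT level corrected geometries and energies alike. Counting starts at the partners' complex, in gas-phase electronic energy. The calculation shows a 25.6 kcal/mol barrier. The blind guess of 24.0 kcal/mol for the barrier turned out 1.6 kcal/mol too low. The step as a whole comes with a -66.9 kcal/mol reaction energy, between the path's two minima. A single conformer and arrangement of the partners was followed, and a lower one is not ruled out.

Attention now turns to the transition state. Charges and Wiberg bond orders are those of GFN2-xTB. For the two new bonds, the saddle point shows a C1-N7 bond order of 0.27 at the saddle point and a C4-N8 bond order of 0.27. The same structure has a C1-C4 bond order of 2.58, an N7-N9 bond order of 1.47 and an N9-N8 bond order of 2.07. The triazole ring of the product has a C1-N7 distance of 1.35 Å at the end of the path and a C4-N8 distance of 1.36 Å in the path's last minimum.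

Returning to the saddle point, the optimised structure has C1-N7 at 2.13 Å in the transition state. The guess of 2.15 Å for C1-N7 proved 0.02 Å too long. The other new bond has C4-N8 at 2.15 Å in the transition structure. The forecast of 2.19 Å for C4-N8 was 0.04 Å too long.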